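The forecaster's first thought on seeing `Clc1ccc([N:3]=[N+:6]=[N-:9])cc1.C1CC1[C:5]#[CH:8]>>Clc1ccc(-[n:3]2[n:6][n:9][c:5](C3CC3)[cH:8]2)cc1` went to the shapes of the two molecules. The step drawn here, read from left to right, is a 1,3-dipolar cycloaddition of an azide to an alkyne. Partner A is `[N-:9]=[N+:6]=[N:3]c1ccc(Cl)cc1`, which bears N3, N6 and N9, and partner B is `[CH:8]#[C:5]C1CC1`, which bears C5 and C8.

The forecaster reasoned that the azide must bend and the alkyne must leave its straight line before the two ends can overlap. The forecaster judged that neither partner was strongly activated. The chlorophenyl group on N3 was thought to delocalize the azide somewhat and to slow the step slightly. The forecaster concluded that the barrier should be an ordinary one for this step. The forecaster reasoned that N3-C8 should be the shorter forming bond at the transition state because C8 carries only hydrogen and N3 is the more nucleophilic nitrogen. It expected N9-C5, at the carbon with the cyclopropyl group, to be the longer one. The forecaster concluded that the transition state should be early since both forming bonds should still be long and both partners only partly bent. The step should also release a great deal of energy.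

What has to be known before anything can be judged? Geometry comes ahead of energy, and the first thing to ask is where the atoms stand at the saddle point. Take the bond from N3 to the terminal carbon. The optimised structure has N3-C8 at 2.21 Å at the transition state. The forecast of 2.15 Å for N3-C8 turned out 0.06 Å too short, which counts as a hit. And the second new bond? The same structure has N9-C5 at 2.16 Å. The forecast of 2.30 Å for N9-C5 turned out 0.14 Å too long, which counts as a hit. Set side by side, N3-C8 at the transition state, 2.21 Å, is longer than N9-C5, 2.16 Å. What are these distances to be measured against? The calculation ends the path with N3-C8 at 1.37 Å at the product end of the path and N9-C5 at 1.37 Å.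

A length alone leaves open how much bonding is present, and that needs a definition. Bond orders are Wiberg bond orders in the IAO basis and charges are IAO charges, at B3LYP-D3(BJ)/def2-SVP. For the new bonds the calculation has N3-C8 with a bond order of 0.27 at the transition state and N9-C5 with a bond order of 0.30. What of the bonds inside the two partners? Here the computed values are N6-N9 with a bond order of 2.12 and C8-C5 with a bond order of 2.50. How far is that on the scale from start to finish? N3-C8 has made 22% of its change in bond order, and N9-C5 has made 23% of its change in bond order. On average the two forming bonds stand at 22% of their change in bond order. The blind forecast that the transition state would be early holds: this is an early transition state. Can the two new bonds be told apart on this measure? N9-C5 and N3-C8 are about equally far along at the transition state. How many stages does the path contain? The path has a single stage.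

Does electron density pass from one molecule to the other on the way up? Partner A has taken up 0.04 e of charge at the transition state, and partner B has given up 0.04 e of charge at the transition state. Does a single atom of the alkyne show anything? At C8 the calculation pairs a charge of -0.25 e on C8 at the reactant end of the path with a charge of -0.21 e on C8 at the transition state. At C5 the pair is a charge of -0.03 e on C5 at the reactant end of the path and a charge of -0.03 e on C5 at the transition state. Which orbitals face each other across the gap? The calculation places the HOMO of partner A at -6.4 eV at B3LYP-D3(BJ)/def2-SVP and the LUMO of partner A at -1.3 eV at B3LYP-D3(BJ)/def2-SVP. For the other molecule it places the HOMO of partner B at -6.8 eV at B3LYP-D3(BJ)/def2-SVP and the LUMO of partner B at 0.9 eV at B3LYP-D3(BJ)/def2-SVP. The gap from the HOMO of partner B to the LUMO of partner A at B3LYP-D3(BJ)/def2-SVP, 5.5 eV, is smaller than the gap from the HOMO of partner A to the LUMO of partner B at B3LYP-D3(BJ)/def2-SVP, 7.3 eV.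

Energies remain, and their terms must be fixed before any of them means something: what follows is electronic energy at ωB97M-V/def2-TZVP on geometries from B3LYP-D3(BJ)/def2-SVP in the gas phase, with each barrier counted from the complex of the two partners, wherever nothing else is named. What does the change of shape cost each molecule? The electronic distortion energy of partner A at B3LYP-D3(BJ)/def2-SVP in the gas phase, 19.1 kcal/mol, is larger than that of partner B, 8.0 kcal/mol. What do the distorted molecules offer each other in return? Computed for that contact is an electronic interaction energy of -12.3 kcal/mol between the two distorted partners at the transition state at B3LYP-D3(BJ)/def2-SVP in the gas phase. Where does the whole step end? The two minima are separated by a reaction energy of -67.1 kcal/mol at ωB97M-V/def2-TZVP//B3LYP-D3(BJ)/def2-SVP in the gas phase, in electronic energy, between the minima at the two ends of the path. How high is the pass itself, and how much does the answer depend on the method chosen? With the saddle point and the minima on both sides kept as optimised at B3LYP-D3(BJ)/def2-SVP, the barrier in electronic energy above the complex of the two partners in the gas phase comes to 19.9 kcal/mol at B3LYP-D3(BJ)/def2-SVP, 18.5 kcal/mol at B3LYP-D3(BJ)/6-31G(d), 25.0 kcal/mol at M06-2X/6-311+G(d,p), 23.1 kcal/mol at M06-2X/6-31G(d) and 24.1 kcal/mol at ωB97M-V/def2-TZVP. The blind forecast of 24.0 kcal/mol for the barrier in electronic energy above the complex of the two partners at ωB97M-V/def2-TZVP//B3LYP-D3(BJ)/def2-SVP in the gas phase turned out 0.1 kcal/mol too low, which counts as a hit.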